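What happens in this step, and how far does its barrier depend on the kind of calculation?

Start with the groups on the reacting atoms, which can be read straight from the drawing: `[N-:2]=[N+:9]=[O:7].CCO[CH:1]=[C:3](C)C>>CCO[C@H:1]1[N:2]=[N:9][O:7][C:3]1(C)C`

As drawn, from left to right, this step is a 1,3-dipolar cycloaddition of nitrous oxide to an alkene.

The alkene `CCO[CH:1]=[C:3](C)C` has its double bond between C1 and C3. C1 carries an ethoxy group and one hydrogen, and C3 carries two methyl groups. Nitrous oxide `[N-:2]=[N+:9]=[O:7]` is a chain of three atoms: N2 at one end with the formal negative charge, N9 in the middle with the formal positive charge, and O7 at the other end. N9 is drawn with a double bond to each neighbour.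

The two ends of that chain are the atoms that bond to the alkene. Two bonds form: O7-C3, at the carbon with the two methyl groups, and N2-C1, at the carbon with the ethoxy group. C3-C1 drops to a single bond, and O7-N9 drops to a single bond.

The product `CCO[C@H:1]1[N:2]=[N:9][O:7][C:3]1(C)C` has a new five-membered ring with no formal charges. C1 now bears the ethoxy group, its hydrogen and N2, while C3 bears its two methyl groups and O7.

Gas phase, electronic energies, barriers from the separated molecules; the geometries come from B3LYP-D3(BJ)/def2-SVP.

At B3LYP/def2-SVP this step's barrier is 29.1 kcal/mol, at B3LYP-D3(BJ)/def2-SVP 23.4 kcal/mol: a move by -5.7 kcal/mol.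

Over 284 steps of the class, computed alike, that change has a median of -5.6 kcal/mol; its middle eight tenths run from -6.5 kcal/mol to -4.7 kcal/mol: this step lies inside that span.

Take what B3LYP/def2-SVP gives for the barrier of a next step computed alike, add the class's median, and the result estimates the B3LYP-D3(BJ)/def2-SVP barrier within an allowance of 0.9 kcal/mol: among the steps counted the allowance covered eight of ten or more.

Before anything is added, this step's two barriers stand 5.7 kcal/mol apart; the sum with the median, 23.5 kcal/mol, is 0.1 kcal/mol off, within the allowance.

The 284 steps counted include this step.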